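`CC(C)O[c:7]1[n:5][n:4][cH:8][n:3][n:9]1.[CH:2]#[CH:10]>>CC(C)O[C@:7]12[N:5]=[N:4][C@H:8]([N:3]=[N:9]1)[CH:10]=[CH:2]2`

`CC(C)O[c:7]1[n:5][n:4][cH:8][n:3][n:9]1.C[C:10]#[CH:2]>>CC(C)O[C@@:7]12[N:5]=[N:4][C@@H:8]([N:3]=[N:9]1)[C:10](C)=[CH:2]2`

Each of the two reactions drawn here, read from left to right, is a Diels-Alder reaction of an azine with an alkyne.

The single change between the two structures sits on C10: the hydrogen member carries a hydrogen there, the methyl member a methyl group. The group stands directly on an atom that takes a new bond. The hydrogen member's alkyne is acetylene and the methyl member's is propyne; the other alkyne carbon, C2, carries a hydrogen in both. The azine is the same molecule in both members: a six-membered ring of four nitrogens and two carbons. One ring carbon, C7, carries an isopropoxy group through its oxygen, and the other, C8, carries a hydrogen.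

In both members two bonds form, C7-C2 and C8-C10, and no bond breaks outright. The alkyne bond C2-C10 drops to a double bond. The ring bonds C7-N5, C7-N9, N4-C8 and N3-C8 drop to single bonds, while N5-N4 and N9-N3 rise to double bonds. Each product is a bicycle with C7 and C8 as bridgeheads, joined by three bridges of two atoms each: N5-N4, N9-N3 and C2-C10. The isopropoxy group stays on C7, and the varied group stays on C10.

Which barrier is the lower is said only for gaps over 1.0 kcal/mol; all barriers here come from one level, B3LYP-D3(BJ)/def2-SVP, in the gas phase; either member's barrier starts from the separated molecules; both kinds of energy rest on the geometries computed at B3LYP-D3(BJ)/def2-SVP, and the harmonic frequencies are computed there too; 298.15 K and 1 atm, ideal gas, are the conditions of the free energies; from two separated molecules a barrier in free energy also counts the free motion that is lost when the two move as one at the saddle point, which the electronic energy leaves out.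

The hydrogen member's barrier stands at 16.1 kcal/mol and the methyl member's at 16.4 kcal/mol in electronic energy; the gap, 0.3 kcal/mol, is too close to call.

The barriers in free energy are 27.9 kcal/mol for the hydrogen member and 29.5 kcal/mol for the methyl member; between the two lies a gap of 1.6 kcal/mol, the hydrogen member being the lower.

Going from electronic energy to free energy, the barrier of the hydrogen member moves by +11.8 kcal/mol, that of the methyl member by +13.1 kcal/mol; the methyl member's barrier less the hydrogen member's makes a gap of +0.3 kcal/mol before the change and of +1.6 kcal/mol after, a move of 1.3 kcal/mol.

Across 50 counted pairs of 50 reactions in this class, barriers move by 13.6 kcal/mol in the median, gaps by 1.3 kcal/mol, each taken without its sign; in eight of ten pairs the gap moves by 1.7 kcal/mol at most; 22 of the pairs have a gap that is called in electronic energy: in free energy the order is kept in 13 of these, turned round in none and too close to call in 9; the count takes in this pair too.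

Should a further pair of this class come up, the gap in electronic energy stands for the gap in free energy, give or take 1.7 kcal/mol in eight cases of ten; a single barrier is another matter: its median move, 13.6 kcal/mol, is at least twice the gap's, 1.3 kcal/mol; these numbers leave aside how near the harmonic treatment comes to the truth.

The gap of this pair moves by 1.3 kcal/mol, which lies within the 1.7 kcal/mol that covers eight cases of ten; and an order that cannot be called in electronic energy is called in free energy: the lower barrier is the hydrogen member's.

How often such an estimate holds was counted on some computed cases of the class; for further cases it may hold less often.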